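The bonds to be made and broken stand in `C[CH:1]([OH:6])[CH:5](N)O>>N[CH2:5]O.C[CH:1]=[O:6]`. C5-H6 forms. O6-H6 breaks, and C5-C1 breaks as well. C1-O6 rises to a double bond. C1 carries a methyl group and the hydroxy group of O6, and C5 carries an amino group and a second hydroxy group. H6 starts on O6 and ends on C5. Two molecules come out of the step, `NCO` and `CC=O`.

Where do the structures of this path come from? The saddle point and the minima on both sides were optimised at B3LYP-D3(BJ)/def2-SVP, in gas phase. At the saddle point the reacting atoms C1, O6, H6 and C5 form a ring of four atoms. Every other level met here is a single point on those geometries.

How high does the saddle point stand at the level of the geometry, and what separates the two ends of the path? Barriers are counted from the minimum at the reactant end of the path; unless something else is named they are given in electronic energy, in the gas phase, at B3LYP-D3(BJ)/def2-SVP. On that footing the step has a barrier in electronic energy above the minimum at the reactant end of the path at B3LYP-D3(BJ)/def2-SVP in the gas phase that comes to 93.4 kcal/mol. It also comes with a 10.1 kcal/mol reaction energy in electronic energy between the minima at the two ends of the path at B3LYP-D3(BJ)/def2-SVP in the gas phase.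

What does B3LYP/def2-SVP give, with the dispersion term left out of the energy? On those same geometries the step has a barrier in electronic energy above the minimum at the reactant end of the path at B3LYP/def2-SVP//B3LYP-D3(BJ)/def2-SVP in the gas phase that comes to 93.2 kcal/mol. With it comes an 8.6 kcal/mol reaction energy in electronic energy between the minima at the two ends of the path at B3LYP/def2-SVP//B3LYP-D3(BJ)/def2-SVP in the gas phase. At B3LYP-D3(BJ)/def2-SVP, in electronic energy, the D3(BJ) dispersion term moves the barrier, counted from the minimum at the reactant end of the path, by 0.2 kcal/mol, which counts as about the same.

The next question goes to M06-2X/def2-TZVP: what are its two numbers for this step, and how far do they stand from those of the geometry's own level? On the same geometries the step has a barrier in electronic energy above the minimum at the reactant end of the path at M06-2X/def2-TZVP//B3LYP-D3(BJ)/def2-SVP in the gas phase that comes to 96.6 kcal/mol. With it comes a 13.9 kcal/mol reaction energy in electronic energy between the minima at the two ends of the path at M06-2X/def2-TZVP//B3LYP-D3(BJ)/def2-SVP in the gas phase. Going from B3LYP-D3(BJ)/def2-SVP to M06-2X/def2-TZVP//B3LYP-D3(BJ)/def2-SVP, in electronic energy in the gas phase, raises the barrier, counted from the minimum at the reactant end of the path, by 3.2 kcal/mol.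

What are the two numbers of ωB97M-V/def2-TZVP, and how far do they stand from those of the geometry's own level? On those geometries the step has a barrier in electronic energy above the minimum at the reactant end of the path at ωB97M-V/def2-TZVP//B3LYP-D3(BJ)/def2-SVP in the gas phase that comes to 96.2 kcal/mol. With it comes a 12.8 kcal/mol reaction energy in electronic energy between the minima at the two ends of the path at ωB97M-V/def2-TZVP//B3LYP-D3(BJ)/def2-SVP in the gas phase. Going from B3LYP-D3(BJ)/def2-SVP to ωB97M-V/def2-TZVP//B3LYP-D3(BJ)/def2-SVP, in electronic energy in the gas phase, raises the barrier, counted from the minimum at the reactant end of the path, by 2.8 kcal/mol.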